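`O=C(c1cccc([C:4]#[N+:9][S-:8])c1)C(F)(F)F.Cl[C:7]#[CH:2]`

Structures first, then bonds. I read the left side. C4 carries a benzene ring, and that ring also bears a trifluoroacetyl group, meta to C4. C4 is triply bonded to N9. N9 is bonded to S8. N9 has the formal plus charge and S8 the formal minus charge. So C4, N9 and S8 make a chain of three atoms, with carbon at one end and sulfur at the other. The second partner is small. C7 carries the chlorine. C2 carries the hydrogen. C7 and C2 share a triple bond.

Now the whole step: `O=C(c1cccc([C:4]#[N+:9][S-:8])c1)C(F)(F)F.Cl[C:7]#[CH:2]>>O=C(c1cccc(-[c:4]2[n:9][s:8][c:7](Cl)[cH:2]2)c1)C(F)(F)F`

The step drawn here, read from left to right, is a 1,3-dipolar cycloaddition of a nitrile sulfide to an alkyne.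

I read the right side. The product holds a five-membered ring with one nitrogen, one sulfur and three carbons. Two bonds form: C4-C2 and S8-C7. I note the pairing. C4, the carbon with the aryl group, bonds to C2, the carbon with the hydrogen. S8 bonds to C7, the carbon with the chlorine. C4-N9 is drawn triple on the left and stands in the ring on the right. C2-C7 is drawn triple on the left and stands in the ring on the right as well. The trifluoroacetyl group is the same on both sides.

Three things are open for me: where the transition state lies, how high the barrier is, and how far the new bonds have come there. I fix my terms now. Unless something else is named, an energy here is an electronic energy at B3LYP-D3(BJ)/def2-SVP in the gas phase, and a barrier is counted from the complex of the two partners. By bond order is meant the Wiberg bond order in the IAO basis, by charge the IAO charge.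

Where does the transition state lie? The transition state lies at 21% of the stretch of the path in which the bonds change. I look at C4-C2 and S8-C7 at that place. At 21% of the stretch of the path in which the bonds change the electronic energy at B3LYP-D3(BJ)/def2-SVP in the gas phase is 13.9 kcal/mol above the complex of the two partners, with C4-C2 at 2.32 Å (bond order 0.22), S8-C7 at 2.80 Å (0.20).

How high is the barrier? The climb comes out as a barrier of 13.9 kcal/mol in electronic energy above the complex of the two partners at B3LYP-D3(BJ)/def2-SVP in the gas phase. Beside it stands a barrier of 15.8 kcal/mol in electronic energy above the complex of the two partners at ωB97M-V/def2-TZVP//B3LYP-D3(BJ)/def2-SVP in the gas phase.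

How far have the two forming bonds come at the transition state, by bond order? The two forming bonds have made 18% of their change in bond order at the transition state, on average: by that measure (under 40% early, over 60% late) it is early; where it lies on the way, in per cent of the stretch, is another measure. The path runs in one stage.

Then I return to C4-C2 and S8-C7, on the other side of the transition state. At 76% of the stretch of the path in which the bonds change the electronic energy at B3LYP-D3(BJ)/def2-SVP in the gas phase is 40.9 kcal/mol below the complex of the two partners, with C4-C2 at 1.59 Å (bond order 1.04), S8-C7 at 2.21 Å (0.86).

The point at 76% of that stretch is not the path's end: its energy stands 39.2 kcal/mol above the minimum at the product end of the path. The step has a reaction energy in electronic energy between the minima at the two ends of the path at B3LYP-D3(BJ)/def2-SVP in the gas phase that comes to -80.1 kcal/mol. This step's reaction energy is better taken from ωB97M-V/def2-TZVP, which on the same geometries gives -89.1 kcal/mol.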